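In `[F:6][C:5][F:2].CC(C)(Cl)[C:1]#[CH:3]>>CC(C)(Cl)[C:1]1=[CH:3][C@@:5]1([F:6])[F:2]`, two fluorine atoms, F6 and F2, sit on the reacting atom C5; C1 carries a tertiary carbon with one chlorine and two methyl groups, and C3 carries hydrogen. The step drawn here, read from left to right, is an addition of a singlet carbene to an alkyne (a cyclopropene forms). The carbene `[F:6][C:5][F:2]` has two bonds at C5, and the alkyne `[CH:3]#[C:1]C(C)(C)Cl`, with its triple bond C3-C1 at the chain end, is terminal. Two bonds form, C5-C3 and C5-C1, and C3-C1 drops to a double bond. The product `CC(C)(Cl)[C:1]1=[CH:3][C:5]1([F:6])[F:2]` has a new three-membered ring of C1, C3 and C5, with C5 now a ring carbon bearing F6 and F2 and four bonds in all, C1 bearing the chlorinated tertiary carbon beside its ring bonds, and C3 bearing hydrogen. Both barriers are electronic energies in the gas phase, counted from the separated molecules, on geometries from B3LYP-D3(BJ)/def2-SVP. This step's barrier reads 9.7 kcal/mol at B3LYP/def2-SVP and 5.6 kcal/mol at B3LYP-D3(BJ)/def2-SVP, a move by -4.1 kcal/mol. For that change the class's median is -4.4 kcal/mol over 82 steps computed alike; eight of ten lie between -5.2 kcal/mol and -3.6 kcal/mol; this step lies inside that span. For a next step of this class computed alike, add the class's median to its barrier at B3LYP/def2-SVP and allow 0.8 kcal/mol either way for the barrier at B3LYP-D3(BJ)/def2-SVP: the sum lay that near in eight of ten or more of the steps counted. This step's own two misses: 4.1 kcal/mol with nothing added, 0.3 kcal/mol with the median added (5.3 kcal/mol against 5.6 kcal/mol); the second is within the allowance. This step is itself among the 82 steps counted.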